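Look at the bonds in this reaction: `CC(C)([N+](=O)[O-])[C:1]#[CH:8].C[B:7](Cl)[Cl:9]>>CC(C)([N+](=O)[O-])/[C:1](=[CH:8]/[B:7](C)Cl)[Cl:9]`. Two bonds form, C8-B7 and C1-Cl9, and one breaks, B7-Cl9. C8-C1 is drawn triple on the left and double on the right. The methyl group and the second chlorine stay on B7, and the nitro group and two methyl groups stay on the carbon next to C1.

The step drawn here, read from left to right, is a haloboration of an alkyne, boron and the halogen adding to one side over four centres.

Now, how high is the barrier of this step? You want one number, but which one? Which kind of energy do you mean, and from which starting point do you count?

Take this as our convention: unless something else is named, barriers are counted from the separated molecules and given in electronic energy, in the gas phase, at ωB97M-V/def2-TZVP//B3LYP-D3(BJ)/def2-SVP. On that convention the step faces a 16.3 kcal/mol barrier above the separated molecules, in electronic energy at ωB97M-V/def2-TZVP//B3LYP-D3(BJ)/def2-SVP in the gas phase.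

Is that the barrier? Let us walk through the kinds of energy, one at a time. Zero-point energy is the vibrational energy that a molecule keeps even in its lowest state. Include it, and the calculation has a 16.9 kcal/mol barrier above the separated molecules, in electronic energy with zero-point energy at ωB97M-V/def2-TZVP//B3LYP-D3(BJ)/def2-SVP in the gas phase. What about enthalpy? Here you find a 16.4 kcal/mol barrier above the separated molecules, in enthalpy at ωB97M-V/def2-TZVP//B3LYP-D3(BJ)/def2-SVP in the gas phase. And free energy? The step now carries a 30.6 kcal/mol barrier above the separated molecules, in free energy (harmonic, 1 atm) at ωB97M-V/def2-TZVP//B3LYP-D3(BJ)/def2-SVP in the gas phase. Does the handling of the low modes count? With the Grimme treatment you get a 31.0 kcal/mol barrier above the separated molecules, in free energy (low modes after Grimme, 1 atm) at ωB97M-V/def2-TZVP//B3LYP-D3(BJ)/def2-SVP in the gas phase. And the standard state? Switch it, and you have a 28.7 kcal/mol barrier above the separated molecules, in free energy (harmonic, 1 M) at ωB97M-V/def2-TZVP//B3LYP-D3(BJ)/def2-SVP in the gas phase. Keep the Grimme treatment as well, and you arrive at a 29.1 kcal/mol barrier above the separated molecules, in free energy (low modes after Grimme, 1 M) at ωB97M-V/def2-TZVP//B3LYP-D3(BJ)/def2-SVP in the gas phase.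

Now the other question: where do you start counting? The two partners can also form a complex, and that minimum at the reactant end of the path is a starting point of its own. From there the calculation reports a 22.0 kcal/mol barrier above the complex of the two partners, in electronic energy at ωB97M-V/def2-TZVP//B3LYP-D3(BJ)/def2-SVP in the gas phase. Enthalpy from that same start comes to a 20.8 kcal/mol barrier above the complex of the two partners, in enthalpy at ωB97M-V/def2-TZVP//B3LYP-D3(BJ)/def2-SVP in the gas phase. Free energy from that start comes to a 25.1 kcal/mol barrier above the complex of the two partners, in free energy (harmonic, 1 atm) at ωB97M-V/def2-TZVP//B3LYP-D3(BJ)/def2-SVP in the gas phase. With the Grimme treatment of the low modes, you have a 23.7 kcal/mol barrier above the complex of the two partners, in free energy (low modes after Grimme, 1 atm) at ωB97M-V/def2-TZVP//B3LYP-D3(BJ)/def2-SVP in the gas phase.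

How far apart do the two zeros lie? Counted from the complex of the two partners the barrier in electronic energy at B3LYP-D3(BJ)/def2-SVP in the gas phase is 8.1 kcal/mol higher than counted from the separated molecules. One caution: in a basis of this size each partner borrows the other's basis functions once the two are close, which lowers the complex and the transition state by a few kcal/mol against the separated molecules (basis-set superposition).

Where does the step lead? The path ends with a reaction energy of -12.3 kcal/mol between the minima at the two ends of the path, in electronic energy at ωB97M-V/def2-TZVP//B3LYP-D3(BJ)/def2-SVP in the gas phase. The same path has a reaction energy of -13.4 kcal/mol between the minima at the two ends of the path, in electronic energy at B3LYP-D3(BJ)/def2-SVP in the gas phase.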